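Problem. Consider the step `N#C[C@H](CO)[NH:2][CH3:1]>>N#C[C@H](CO)[NH2+:2][CH2-:1]`, treated at B3LYP-D3(BJ)/def2-SVP in the gas phase. What is the barrier as electronic energy, counted from the minimum at the reactant end of the path? And what is the length of each forming or breaking bond at the transition state?

Solution. What has to be known to begin with? The bonds. As drawn, C1-H1 breaks and N2-H1 forms, and C1 is joined to N2, so the reacting atoms close a ring of three. The product carries a formal negative charge on C1 and a formal positive charge on N2.

What would one expect from the structures alone? The forecaster reasoned that the negative charge on C1 should have nowhere to spread, the cyano and hydroxymethyl groups sitting on the other carbon at nitrogen, and that without a surrounding medium the separated charges should make the product costly. The barrier was expected to lie somewhat above that product energy. The hydrogen was expected roughly midway between its two partners, both contacts still stretched.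

What does this level give for the climb? It gives a barrier of 89.7 kcal/mol in electronic energy above the minimum at the reactant end of the path. On the barrier: the forecast of 75.0 kcal/mol for the barrier in electronic energy came out 14.7 kcal/mol too low.

Where does the hydrogen sit? The saddle point shows N2-H1 at 1.10 Å and C1-H1 at 1.50 Å at the transition state. On the forming contact: the forecast of 1.28 Å for N2-H1 came out 0.18 Å too long. On the breaking one: the forecast of 1.38 Å for C1-H1 came out 0.12 Å too short, which counts as a hit.

To sum up, the barrier is 89.7 kcal/mol in electronic energy, counted from the reactant, at B3LYP-D3(BJ)/def2-SVP in the gas phase. At the saddle point N2-H1 is 1.10 Å and C1-H1 is 1.50 Å.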